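Which way round does the nitrile ylide `C#[N+][CH2-]` add to `C=CSC`, and how far apart do the two orientations lie in barrier?

Start from the groups as drawn. In `[CH:6]#[N+:1][CH2-:3]` the central atom N1 bears the formal positive charge. It is triple-bonded to C6, a carbon with one hydrogen, and singly bonded to C3, a methylene end with the formal negative charge. In `CS[CH:5]=[CH2:7]` a methylthio group sits on C5, and C5 is double-bonded to C7, a terminal methylene with nothing on it but hydrogen. The ylide has two different ends, and the alkene has two different ends as well. That leaves two ways of joining them.

Path 1 is `[CH:6]#[N+:1][CH2-:3].CS[CH:5]=[CH2:7]>>CS[C@@H:5]1[CH2:3][N:1]=[CH:6][CH2:7]1`. Here C6-C7 and C3-C5 form. Path 2 is `[CH:6]#[N+:1][CH2-:3].CS[CH:5]=[CH2:7]>>CS[C@H:5]1[CH:6]=[N:1][CH2:3][CH2:7]1`. Here C6-C5 and C3-C7 form. Two bonds form on each path, and C5-C7 drops to a single bond. Each drawn product is a five-membered ring. The two rings differ in the place of the methylthio group. In `CS[C@H:5]1[CH2:7][CH:6]=[N:1][CH2:3]1` its carbon C5 is bonded to C3 and C7, and in `CS[C@H:5]1[CH:6]=[N:1][CH2:3][CH2:7]1` C5 is bonded to C6 and C7. Each product has a double bond between N1 and C6, with C3 as a ring methylene.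

From these structures the forecaster reasoned that sulfur would donate electrons into the alkene. It reasoned that C7 would then be the nucleophilic end and that C5 could carry developing positive charge. The forecaster thought that C3 would be strongly nucleophilic and that C6 would be electrophilic, a polarity that is probably mistaken, since in the usual picture of this ylide C6 is the more nucleophilic end. On the forecaster's premise, path 1 should be the natural pairing, with C3 joined to C5 and C6 joined to C7. The forecaster argued from the same premise that path 2 would mismatch the natural polarities of both partners. The forecaster expected that path 1 would have the lower barrier.

What follows is electronic energy at ωB97M-V/def2-TZVP on geometries from B3LYP-D3(BJ)/def2-SVP in the gas phase wherever nothing else is named, with each barrier counted from the separated molecules. On the two barriers, the blind forecast that path 1 would have the lower barrier does not hold: the barrier in electronic energy above the separated molecules at ωB97M-V/def2-TZVP//B3LYP-D3(BJ)/def2-SVP in the gas phase on path 2, 9.9 kcal/mol, and that on path 1, 10.2 kcal/mol, are about the same. Put as a gap, the barrier in electronic energy above the separated molecules at ωB97M-V/def2-TZVP//B3LYP-D3(BJ)/def2-SVP in the gas phase of path 1 and that of path 2 lie 0.3 kcal/mol apart, which counts as about the same. Path 2 and path 1 lie too close to name a winner.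

With both barriers in hand, the next question concerns the saddle points themselves. How far have the new bonds come? The charges are IAO charges and the bond orders are of Wiberg's kind, in the IAO basis, at B3LYP-D3(BJ)/def2-SVP. The transition state is early in both paths. At the transition state of path 1, C6-C7 and C3-C5 are about equally far along, and C3-C7 and C6-C5 are about equally far along at the transition state of path 2. Across the pair, the two paths are about the same in the mean share of their change in bond order that the two forming bonds have made, the charge on C6, the charge on C3 and the synchronicity, all at the transition state.

That leaves the two alkene carbons, C5 and C7, which change partners from one path to the other. With C7 meeting C6 and C5 meeting C3, the calculation finds a charge of -0.31 e on C7 at the transition state of path 1 and a charge of -0.28 e on C5. With C5 meeting C6 and C7 meeting C3, the optimised structure has a charge of -0.24 e on C5 at the transition state of path 2 and a charge of -0.34 e on C7.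

Now the far end of each path, the two relaxed rings. The reaction energy in electronic energy between the separate, relaxed molecules of the two sides at ωB97M-V/def2-TZVP//B3LYP-D3(BJ)/def2-SVP in the gas phase on path 2, -75.1 kcal/mol, and that on path 1, -74.7 kcal/mol, are about the same. One further pair of barriers stands beside the first. The barrier in electronic energy above the separated molecules at B3LYP-D3(BJ)/def2-SVP in the gas phase on path 2, 7.3 kcal/mol, and that on path 1, 7.3 kcal/mol, are about the same.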